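I read the drawing before anything else: `COc1ccc([C:4]2=[CH:9][CH2:8][C:6](=O)[O:7][C@@H:5]2C)cc1>>COc1ccc(/[C:4]([CH:9]=[CH2:8])=[CH:5]/C)cc1.O=[C:6]=[O:7]`. C4 carries the methoxyphenyl group and stands double-bonded to C9. C5, next to it, carries a methyl group and the ring oxygen O7. C6 is the carbonyl carbon, bonded to O7 and to the methylene carbon C8. The ring as drawn has six atoms: C4, C9, C8, C6, O7 and C5.

Now I do the bookkeeping. Two bonds break, C8-C6 and C5-O7. C8-C9 rises to a double bond. C4-C5 rises to a double bond. C9-C4 drops to a single bond. O7-C6 rises to a double bond, and C6 and O7 leave as carbon dioxide. That leaves C8, C9, C4 and C5 as the four carbons of the diene, with the methyl group still on C5 and the aryl group still on C4. As drawn, from left to right, this step is a retro-hetero-Diels-Alder loss of carbon dioxide from a 3,6-dihydro-2-pyranone to a diene.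

I fix the geometry next. The saddle point and the minima on both sides were optimised at B3LYP-D3(BJ)/def2-SVP, and every other level here is a single point on those structures. Three questions stay open. What does going to each other level do to the barrier? How high is the barrier at each level? What does the reaction energy come to at each level? For all of this, unless something else is named, an energy here is an electronic energy at B3LYP-D3(BJ)/def2-SVP in the gas phase, and a barrier is counted from the reactant at its lowest located minimum.

I take the shifts one at a time, one functional after another, one basis set after another. To begin, in electronic energy in the gas phase, the change from B3LYP-D3(BJ)/def2-SVP to M06-2X/6-31G(d)//B3LYP-D3(BJ)/def2-SVP raises the barrier, counted from the reactant at its lowest located minimum, by 8.9 kcal/mol. Staying with that functional, I swap the basis set, and in electronic energy in the gas phase, the change from B3LYP-D3(BJ)/def2-SVP to M06-2X/def2-TZVP//B3LYP-D3(BJ)/def2-SVP raises the barrier, counted from the reactant at its lowest located minimum, by 6.9 kcal/mol. Now I turn to another functional: in electronic energy in the gas phase, the change from B3LYP-D3(BJ)/def2-SVP to ωB97X-D/def2-SVP//B3LYP-D3(BJ)/def2-SVP raises the barrier, counted from the reactant at its lowest located minimum, by 7.6 kcal/mol.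

Now the barriers themselves, in the same order. With the saddle point and the minima on both sides kept as optimised at B3LYP-D3(BJ)/def2-SVP, the barrier in electronic energy above the reactant at its lowest located minimum in the gas phase comes to 45.2 kcal/mol at B3LYP-D3(BJ)/def2-SVP, 54.1 kcal/mol at M06-2X/6-31G(d), 52.1 kcal/mol at M06-2X/def2-TZVP and 52.7 kcal/mol at ωB97X-D/def2-SVP.

I turn to the two ends of the step. The step carries a 6.2 kcal/mol reaction energy in electronic energy between the separate, relaxed molecules of the two sides at B3LYP-D3(BJ)/def2-SVP in the gas phase. Next I write down an 11.5 kcal/mol reaction energy in electronic energy between the separate, relaxed molecules of the two sides at M06-2X/6-31G(d)//B3LYP-D3(BJ)/def2-SVP in the gas phase. Then comes a 5.4 kcal/mol reaction energy in electronic energy between the separate, relaxed molecules of the two sides at M06-2X/def2-TZVP//B3LYP-D3(BJ)/def2-SVP in the gas phase. And I close with a 9.7 kcal/mol reaction energy in electronic energy between the separate, relaxed molecules of the two sides at ωB97X-D/def2-SVP//B3LYP-D3(BJ)/def2-SVP in the gas phase.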